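Let us begin with what the forecaster had on the board: the structures, the bonds that change, the level and the medium, and not one number of the calculation. We write the step out as it saw it: `C[N:3]([SiH3:6])[C:5](c1cc(F)cc(F)c1)=[O:7]>>C/[N:3]=[C:5](\c1cc(F)cc(F)c1)[O:7][SiH3:6]`. On the left Si6 is bonded to N3, N3 also carries a methyl group, and C5 bears the difluorophenyl ring and a double bond to O7. On the right Si6 is bonded to O7, and the double bond now joins N3 to C5. Si6-O7 forms and Si6-N3 breaks, while N3-C5 gains double-bond character and C5-O7 drops to a single bond.

As drawn, from left to right, this step is a 1,3-shift of a silyl group from nitrogen to oxygen.

The forecaster pictured Si6 bridging N3 and O7 at the transition state, bound to both at once. The forecaster assumed that delocalization of the nitrogen lone pair into the carbonyl would help O7 reach for Si6. The forecaster reasoned that the partial breaking of Si6-N3 would set the barrier. The forecaster argued that the electron-poor ring on C5 would weaken O7 as a nucleophile and raise the barrier a little. The forecaster reasoned that the strength of the silicon-oxygen bond would leave reactant and product roughly level in energy. It concluded that the transition state should be central. It expected the two distances to be nearly matched in a symmetric bridge, with Si6-N3 stretched well beyond its normal length and Si6-O7 still long.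

Now we turn to the calculation, and we take the saddle point. The optimised structure has a single imaginary frequency of 270i cm-1. Si6-O7 makes up 53% of the stretching of the two forming and breaking bonds in the imaginary mode, and Si6-N3 makes up 47% of the stretching of the two forming and breaking bonds in the imaginary mode. The path has a single stage.

Let us go through the two distances on the board, one at a time. For the nitrogen side the calculation has an Si6-N3 distance of 1.80 Å at the reactant end of the path and an Si6-N3 distance of 2.02 Å at the transition state. The forecast of 2.10 Å for Si6-N3 came out 0.08 Å too long, which counts as a hit. The oxygen side ends at an Si6-O7 distance of 1.72 Å at the product end of the path and passes through an Si6-O7 distance of 1.92 Å at the transition state. On this distance, the forecast of 2.05 Å for Si6-O7 came out 0.13 Å too long, which counts as a hit.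

Next we look at the bonding itself, where the charges are IAO charges and the bond orders are of Wiberg's kind, in the IAO basis, at B3LYP-D3(BJ)/def2-SVP. The silyl group is bound by an Si6-O7 bond order of 0.46 at the transition state and an Si6-N3 bond order of 0.47. The skeleton between the two ends has an N3-C5 bond order of 1.53 and a C5-O7 bond order of 1.27. How far have the two silicon bonds come? Si6-O7 has made 60% of its change in bond order, and Si6-N3 has made 46% of its change in bond order. The two forming and breaking bonds have made 53% of their change in bond order on average, with a synchronicity of 0.87 at the transition state.

And the look of the transition state? The blind forecast that the transition state would be central holds: the transition state is central.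

That leaves the energies, and we fix the convention before we write any of them down: barriers are counted from the reactant at its lowest located minimum; unless something else is named they are given in electronic energy, in the gas phase, at ωB97M-V/def2-TZVP//B3LYP-D3(BJ)/def2-SVP. For the two ends of the path, the calculation arrives at a reaction energy of 3.0 kcal/mol in electronic energy between the separate, relaxed molecules of the two sides at ωB97M-V/def2-TZVP//B3LYP-D3(BJ)/def2-SVP in the gas phase. For the climb itself, it arrives at a 10.6 kcal/mol barrier in electronic energy above the reactant at its lowest located minimum at ωB97M-V/def2-TZVP//B3LYP-D3(BJ)/def2-SVP in the gas phase. The blind forecast of 25.0 kcal/mol for the barrier in electronic energy above the reactant at its lowest located minimum at ωB97M-V/def2-TZVP//B3LYP-D3(BJ)/def2-SVP in the gas phase came out 14.4 kcal/mol too high.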